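`CO[C@@H](OCc1ccc([CH:9]=[O:5])o1)c1ccc(C[OH:6])o1.[IrH+:7]<-1<-2<-3<-4<-5([N:4](S(=[O:1])(=O)C)CC[NH2:3]5)<-[cH]5[cH]1[cH]4[cH]3[cH-]52`

The two furan rings, the acetal carbon with its methoxy group and the hydroxymethyl arm remain unchanged across the step, as do the carbon ring on Ir7 and the mesyl group on N4. The aldehyde on one furan ring becomes a primary alcohol, and the amine N3 gives up one of its hydrogens. The step runs: `CO[C@@H](OCc1ccc([CH:9]=[O:5])o1)c1ccc(C[OH:6])o1.[IrH+:7]<-1<-2<-3<-4<-5([N:4](S(=[O:1])(=O)C)CC[NH2:3]5)<-[cH]5[cH]1[cH]4[cH]3[cH-]52>>CO[C@@H](OCc1ccc([CH2:9][OH:5])o1)c1ccc(C[OH:6])o1.[Ir+:7]<-1<-2<-3<-45(<-[cH]6[cH]4[cH]1[cH]3[cH-]26)[N:4](CC[NH:3]5)S(C)(=O)=[O:1]`. What happens here is the reduction of a carbonyl group by an iridium hydride and the amine bound beside it. At the start Ir7 holds cyclopentadienyl and a mesylated ethylenediamine, and the charges drawn on the metal and on its ring cancel, and the complex is neutral. Energies and geometries rest on OrbMol v2 (a neural network potential). The two molecules lie together as a single complex at the start and at the end. By the drawing, C9-H7 and O5-H3 form, and Ir7-H7 and N3-H3 break. In the arrangement computed, the aromatic ring on C9 points away from the ring ligand of Ir7.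

The forecaster was given the structures, the type of step, the method and a remark on the start, and no number. The forecaster reasoned that the plain ring ligand, with no methyl donors, and the mesyl group, withdrawing charge through the chelate, left the hydride H7 only moderately rich in electrons, less so than on a permethylated ring. The same pull made the proton H3 on N3 more acidic, which was taken to help its transfer to O5. The aldehyde carbon C9 looked unhindered, though the furan ring donated into the carbonyl and made C9 a little less electrophilic than in an aliphatic aldehyde, and steric clash seemed small, at the cost of a lost stabilising contact between the furan and the ring ligand. The start was judged pre-organised by a hydrogen bond from H3 to O5, perhaps with the hydroxyl of the second arm reaching the sulfonyl oxygen O1, which left only the cost of moving bound partners through a concerted, asynchronous cyclic arrangement, hydride leading and proton following, and the forecaster expected a modest barrier. At the transition state H7 was pictured as only partly transferred, with its bond to Ir7 somewhat stretched and its contact with C9 still long. The forecaster judged that the product, an alcohol paired with an unsaturated amido metal, lost the furan conjugation but gained donation from the amido lone pair to iridium and kept a hydrogen bond from the alcohol to N3, and it placed the step near thermoneutral, slightly uphill.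

The calculation begins with the hydride H7. Ir7-H7 is 1.58 Å in the reactant form and 1.85 Å at the saddle point. On Ir7-H7 at the transition state the forecaster gave 1.72 Å, which is 0.13 Å too short. C9-H7 moves from 1.25 Å in the transition structure to 1.10 Å in the product form. For C9-H7 at the transition state the guess came to 1.62 Å, 0.37 Å too long. At the transition state the hydride lies nearer to carbon than to the metal but still bridges both, and the proton is on the move. The other transferred atom is the proton H3. N3-H3 moves from 1.02 Å in the reactant form to 1.24 Å in the transition state, and O5-H3 is 0.97 Å in the product form. The saddle-point length of O5-H3 is left out, as the method fixes it less well. At the saddle point the angle Ir7-H7-C9 comes to 142°, and the angle N3-H3-O5 measures 166° at the saddle. O5-C9 passes from 1.22 Å through 1.33 Å at the transition state to 1.41 Å. Both chelate nitrogens stay bonded to Ir7. Ir7-N3 runs from 2.13 Å in the reactant form to 2.08 Å in the transition state and to 1.93 Å in the product form, and at the saddle point Ir7-N4 stands at 2.10 Å; it is 2.12 Å in the reactant form and 2.02 Å in the product form. The distance H6···O1 is 1.9 Å in the reactant form, 1.9 Å at the saddle and 1.8 Å in the product form. OrbMol v2 imitates ωB97M-V/def2-TZVPD; a small network trained at this level on like steps corrected the electronic energies. Zero-point energy is left out of the electronic energies, and a hydrogen moves in this step. Counting starts at the starting form, in gas-phase electronic energy. The step carries an activation barrier of 23.7 kcal/mol. The start is one located arrangement of the partners, in one conformer, which need not be the lowest. On the barrier the forecaster offered 9.0 kcal/mol, which is 14.7 kcal/mol too low. Counted from the start, the final form is 5.3 kcal/mol higher, which leaves 18.4 kcal/mol for the reverse step. For end minus start the guess stood at 2.0 kcal/mol, 3.3 kcal/mol too low.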